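`Clc1cccc([N:8]=[N+:3]=[N-:9])c1.C[C:5]#[C:1]Br`

The bonds to be made are N8-C5 and N9-C1, in the reaction drawn as `Clc1cccc([N:8]=[N+:3]=[N-:9])c1.C[C:5]#[C:1]Br>>C[c:5]1[n:8](-c2cccc(Cl)c2)[n:3][n:9][c:1]1Br`. The step drawn here, read from left to right, is a 1,3-dipolar cycloaddition of an azide to an alkyne. The azide `[N-:9]=[N+:3]=[N:8]c1cccc(Cl)c1` is an aryl azide: a benzene ring carries a chlorine atom and, meta to it, a chain of three nitrogen atoms. N8 is the chain atom bonded to the ring carbon, N3 is the central atom with the formal positive charge, and N9 is the terminal atom with the formal negative charge. N3-N9 is drawn as a double bond in the azide. The alkyne `C[C:5]#[C:1]Br` is a chain of three carbon atoms. C5 bears a methyl group, C1 bears a bromine atom, and C5-C1 is the triple bond between them. Neither alkyne carbon bears a hydrogen atom. The two new bonds join the ends of the nitrogen chain to the two alkyne carbons: N8 bonds to C5, the carbon with the methyl group, and N9 bonds to C1, the carbon with the bromine atom. No bond is drawn as breaking, and every atom of both reactants is present in one product molecule. The product `C[c:5]1[c:1](Br)[n:9][n:3][n:8]1-c1cccc(Cl)c1` holds a new five-membered ring, a triazole, made of N8, N3, N9, C1 and C5. In this ring N8 bears the chlorophenyl group, C5 the methyl group and C1 the bromine atom, while N3 and N9 bear no substituent. C5-C1 and N3-N9 are both bonds of this ring, and N3 and N9 carry no formal charge in it. Both barriers are electronic energies in the gas phase, counted from the separated molecules, on geometries from B3LYP-D3(BJ)/def2-SVP. This step's barrier is 16.2 kcal/mol at B3LYP-D3(BJ)/def2-SVP and 21.6 kcal/mol at ωB97M-V/def2-TZVP: it moves by +5.4 kcal/mol. Its class, 125 steps computed alike, has a median of +5.8 kcal/mol for that change, with eight of ten from +5.1 kcal/mol to +6.7 kcal/mol: this step lies inside that span. A next step of this class computed alike: its barrier at B3LYP-D3(BJ)/def2-SVP plus the class's median, give or take 0.9 kcal/mol, is what to expect at ωB97M-V/def2-TZVP: it held in eight of ten or more of these steps. On this step itself 16.2 kcal/mol with the median added gives 22.0 kcal/mol, 0.4 kcal/mol from the 21.6 kcal/mol at ωB97M-V/def2-TZVP: within that allowance.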